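Both paths start from the same pair of molecules, the alkyne `C[C:9]#[CH:4]` and the sulfenic acid `CC(C)C[S:8][OH:5]`. Both also do the same kind of thing to that pair. S8 bonds to one carbon of the triple bond and, in the same step, H5 moves off O5 onto the other carbon. S8 stays bonded to O5 and to its isobutyl group. The C4-C9 bond is drawn triple at the start and double at the end, and the O5-S8 bond goes from single to double. On each path two bonds form and one breaks, and the bond that breaks is O5-H5 both times.

What differs is which carbon receives what. C9 carries the methyl group. C4 is the terminal carbon, with a hydrogen of its own. That gives two possible assignments, and the whole fork lies in them.

One way reads `C[C:9]#[CH:4].CC(C)C[S:8][OH:5]>>CC(C)C[S@@:8]([C:9](C)=[CH2:4])=[O:5]`. Here C9-S8 forms and C4-H5 forms, and the result is the sulfoxide `[CH2:4]=[C:9](C)[S@@:8](=[O:5])CC(C)C`. C9 now holds sulfur and methyl, and C4 has become a methylene end.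

The other way reads `C[C:9]#[CH:4].CC(C)C[S:8][OH:5]>>CC(C)C[S@:8](/[CH:4]=[CH:9]/C)=[O:5]`. Here C4-S8 forms and C9-H5 forms, and the result is the sulfoxide `C/[CH:9]=[CH:4]/[S@:8](=[O:5])CC(C)C`. C4 holds sulfur and one hydrogen, and C9 holds methyl and one hydrogen.

For these notes, the path with sulfur on the methyl-bearing carbon goes by the name sulfur at more substituted carbon path. The path with sulfur on the terminal carbon goes by the name sulfur at less substituted carbon path.

Open questions for later me. How far have the two new bonds come at each transition state? Does H5 sit at the same stage of its transfer on both paths? How high is each barrier? Which path has the lower one, and by how much? Do the two products differ in energy?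

One definition before any talk of bond change: by bond order is meant the Wiberg bond order in the IAO basis, at B3LYP-D3(BJ)/def2-SVP.

Start with the path that takes S8 to C9 and H5 to C4. In the calculation, C9-S8 stands at 44% of its change in bond order at the transition state of the sulfur at more substituted carbon path, and C4-H5 stands at 39% of its change in bond order. Now H5 itself, with its old bond and its new one. O5-H5 and C4-H5 are about equally far along at the transition state of the sulfur at more substituted carbon path.

Same questions for the path that takes S8 to C4 and H5 to C9. Here C4-S8 stands at 47% of its change in bond order at the transition state of the sulfur at less substituted carbon path, and C9-H5 stands at 37% of its change in bond order. And H5 on this route, old bond against new bond? At the transition state of the sulfur at less substituted carbon path, O5-H5 and C9-H5 are about equally far along.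

Where does each saddle point stand between its two ends? The transition state is central in both paths.

Now the heights. Here the level is ωB97M-V/def2-TZVP//B3LYP-D3(BJ)/def2-SVP in the gas phase, energies are told in electronic energy and a barrier is measured from the separated molecules, save where something else is named. With the two barriers side by side, going from the sulfur at more substituted carbon path to the sulfur at less substituted carbon path raises the barrier in electronic energy above the separated molecules at ωB97M-V/def2-TZVP//B3LYP-D3(BJ)/def2-SVP in the gas phase by 3.3 kcal/mol, from 13.8 kcal/mol to 17.1 kcal/mol. The sulfur at more substituted carbon path is favoured over the sulfur at less substituted carbon path, of the paths computed.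

What about the far side of each barrier, the two sulfoxides? The reaction energy in electronic energy between the separate, relaxed molecules of the two sides at ωB97M-V/def2-TZVP//B3LYP-D3(BJ)/def2-SVP in the gas phase on the sulfur at more substituted carbon path, -29.9 kcal/mol, and that on the sulfur at less substituted carbon path, -29.6 kcal/mol, are about the same.

Then the transition states themselves, set next to each other. How do the bond changes compare overall? The two paths are about the same in the mean share of their change in bond order that the three forming and breaking bonds have made, the share of its change in bond order that O5-H5 has made and the synchronicity, all at the transition state. What differs between the two, as drawn, is the placing of atoms: S8 goes to the carbon with the methyl group on one path and to the terminal carbon on the other, and H5 goes to the opposite carbon each time.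

One last entry, to set beside the gap above: the barrier in electronic energy above the separated molecules at B3LYP-D3(BJ)/def2-SVP in the gas phase on the sulfur at less substituted carbon path, 11.3 kcal/mol, is higher than that on the sulfur at more substituted carbon path, 7.9 kcal/mol.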